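The frontier orbital energies of two molecules open the reading of the step `COC(=O)C[N+:7](=[CH2:1])[O-:5].COC[N:3]=[CH2:9]>>COC[N:3]1[O:5][N:7](CC(=O)OC)[CH2:1][CH2:9]1`. Here partner A is `[CH2:1]=[N+:7]([O-:5])CC(=O)OC`, which bears C1, O5 and N7, and partner B is `[CH2:9]=[N:3]COC`, which bears N3 and C9. What follows is enthalpy at ωB97M-V/def2-TZVP on geometries from B3LYP-D3(BJ)/def2-SVP in the gas phase, with each barrier counted from the complex of the two partners, wherever nothing else is named. The calculation places the HOMO of partner A at -6.1 eV at B3LYP-D3(BJ)/def2-SVP, beside the LUMO of partner A at -0.7 eV at B3LYP-D3(BJ)/def2-SVP. Partner B brings the HOMO of partner B at -7.0 eV at B3LYP-D3(BJ)/def2-SVP, beside the LUMO of partner B at -0.2 eV at B3LYP-D3(BJ)/def2-SVP.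

Two pairings of a filled orbital with an empty one exist across the partners. Which pairing has the narrower gap? The gap from the HOMO of partner B to the LUMO of partner A at B3LYP-D3(BJ)/def2-SVP, 6.3 eV, is larger than the gap from the HOMO of partner A to the LUMO of partner B at B3LYP-D3(BJ)/def2-SVP, 5.9 eV.

What do the drawn structures ask for? The step drawn here, read from left to right, is a 1,3-dipolar cycloaddition of a nitrone to an imine. This way round is one of two ways in which these two partners could add; calculation alone does not settle which way such partners take in an experiment.

Read the drawing atom by atom. In partner A, N7 carries a formal positive charge, is double-bonded to C1 and is single-bonded to O5, which carries a formal negative charge. N7 also bears a methylene group that leads to the ester group. In partner B, N3 is double-bonded to C9 and bears the methoxymethyl group. C1 and C9 are both plain methylene ends. Two bonds form: C1-C9 joins the two carbon ends, and O5-N3 joins the oxygen to the imine nitrogen. C1-N7 drops to a single bond, and C9-N3 drops to a single bond. The drawn product holds a five-membered ring, and its drawing shows no formal charges.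

Do the two new bonds form at one pace? How long are they at the transition state? This transition state is endo. The optimised structure has lengths of 1.89 Å for C1-C9 and 2.28 Å for O5-N3 at the transition state. The product end of the path has C1-C9 measuring 1.54 Å at the product end of the path and O5-N3 measuring 1.49 Å.

By bond order is meant the Wiberg bond order in the IAO basis, by charge the IAO charge, at B3LYP-D3(BJ)/def2-SVP. How far has each new bond come? The saddle point shows C1-C9 with a bond order of 0.56 at the transition state and O5-N3 with a bond order of 0.29. The two drawn double bonds appear there as C1-N7 with a bond order of 1.26 and C9-N3 with a bond order of 1.45. C1-C9 has made 57% of its change in bond order, and O5-N3 has made 32% of its change in bond order. Along the path O5-N3 lags behind C1-C9.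

Where between reactant and product does this point lie? On average the two forming bonds stand at 44% of their change in bond order at the transition state, and this is a central transition state. The path has a single stage.

Which partner gives electrons on the way there? Partner A has given up 0.09 e of charge at the transition state, and partner B has taken up 0.09 e of charge at the transition state.

How high is the step? The calculation gives a 25.8 kcal/mol barrier in enthalpy above the complex of the two partners at ωB97M-V/def2-TZVP//B3LYP-D3(BJ)/def2-SVP in the gas phase.

What does it cost to bend each partner into shape, and what comes back once they interact? The electronic distortion energy of partner B at B3LYP-D3(BJ)/def2-SVP in the gas phase, 15.4 kcal/mol, is smaller than that of partner A, 17.5 kcal/mol. The 17.5 kcal/mol of electronic energy to distort partner A, the 15.4 kcal/mol of electronic energy to distort partner B and the electronic interaction energy of -22.0 kcal/mol between them add up to the barrier of 10.9 kcal/mol in electronic energy above the separated molecules at B3LYP-D3(BJ)/def2-SVP in the gas phase.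

Where does the step end? The path closes at a 2.0 kcal/mol reaction energy in enthalpy between the minima at the two ends of the path at ωB97M-V/def2-TZVP//B3LYP-D3(BJ)/def2-SVP in the gas phase.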